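Notes to self, groups to begin with, read off `COC[C:9]1=[CH:4][C@H:7](c2ccccc2)[N:5]=[N:2][CH2:6]1>>COC[C:9](/[CH:4]=[CH:7]/c1ccccc1)=[CH2:6].[N:5]#[N:2]`. C7 carries a phenyl group and one hydrogen, and it is a stereocentre as drawn. Next to it sits C4, with one hydrogen. C9 carries a methoxymethyl group and no hydrogen. C6 is a methylene with two hydrogens and no other group. N5 and N2 carry no substituents at all. The reactant's core is a single six-membered ring of four carbons and two nitrogens. Going round it: C9 is double-bonded to C4, C4 is joined to C7, C7 to N5, N5 is double-bonded to N2, N2 is joined to C6, and C6 closes back onto C9.

Now the change. C7-N5 breaks and C6-N2 breaks, so the ring opens and N5 and N2 leave as a separate molecule, dinitrogen, their bond now triple. C7-C4 rises to a double bond, drawn in the (E) form, and C7 is no longer a stereocentre. C9-C6 rises to a double bond, which makes C6 a terminal methylene end. C4-C9 drops to a single bond, and the carbon product is an open chain with no ring other than the phenyl.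

42 reactions that we have computed ourselves make up a card (a summary in numbers, counted over reactions of one class) of this reaction's class: each is, as drawn, a retro-Diels-Alder loss of dinitrogen from a 3,6-dihydropyridazine to a diene; without exception they start from a 3,6-dihydropyridazine with groups beside nitrogen and on the double bond; of each the card counts the path that forms the new stereogenic double bond in the (E) form. The level is ωB97M-V/def2-TZVP//B3LYP-D3(BJ)/def2-SVP in the gas phase, the energies are electronic, and a barrier counts from the minimum at the reactant end of the path. From 9.9 kcal/mol to 16.7 kcal/mol run the middle eight tenths of the card's barriers; the median of all is 12.5 kcal/mol. With each member left out in turn, the median of the others misses its barrier by 2.3 kcal/mol on the mean and comes within two kcal/mol for 45% of them. For this reaction the estimate, the median of the other members, is 12.6 kcal/mol. Computed for this reaction itself, the barrier is 9.9 kcal/mol. Against the card's middle eight tenths this barrier lies at the span's lower edge, within 0.1 kcal/mol of that end. The estimate is 2.7 kcal/mol too high; this miss is about as large as the card's mean error, 2.3 kcal/mol. The two breaking bonds go by length on the card: the shorter of each reaction with the shorter ones, the longer with the longer; at the saddle point, eight of ten of the card's reactions show the shorter breaking bond (C6-N2 here) at 1.66 Å to 1.85 Å; estimate 1.77 Å, calculation 1.70 Å; eight of ten of the card's reactions show the longer breaking bond (C7-N5 here) at 1.85 Å to 1.96 Å; estimate 1.89 Å, calculation 1.89 Å.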